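I start with what the four paths share. The same two molecules go in every time: the diene `Cl/[CH:4]=[CH:6]/[CH:7]=[CH2:5]` and the ketone `C=CC(=O)[CH:9]=[CH2:3]`. The diene is a chain of four carbons, C4, C6, C7 and C5. The chlorine sits on C4, and C5 is the methylene end. The ketone carries two vinyl groups on its carbonyl carbon. One of them reacts, through C9, the carbon joined to the carbonyl, and C3, its methylene end. The other vinyl group and the carbonyl come through as drawn.

In every path two carbon-carbon bonds form and a ring of six atoms closes. C7-C6 rises to a double bond. C5-C7, C6-C4 and C9-C3 each drop to a single bond.

Now the fork. The two ends of the diene can meet the two ends of the vinyl group in two ways. In the meta pairing, C5-C9 and C4-C3 form. C4 and C9 then have C3 between them. In the ortho pairing, C5-C3 and C4-C9 form. C4 and C9 are then neighbours in the ring. Each pairing comes as exo and as endo. I count four names and four products: exo meta gives `C=CC(=O)[C@H]1CC=C[C@H](Cl)C1`, exo ortho gives `C=CC(=O)[C@H]1CCC=C[C@@H]1Cl`, endo ortho gives `C=CC(=O)[C@H]1CCC=C[C@H]1Cl`, and endo meta gives `C=CC(=O)[C@@H]1CC=C[C@H](Cl)C1`. In each transition state the ketone's carbonyl group is s-cis to the reacting C9-C3 double bond, and the reacting atoms form a ring of six atoms.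

I have three questions. How far has each new bond come at each transition state? How high is each barrier? Do the pairing or the exo and endo labels separate the paths?

I need a measure of how far a bond has come. Here, bond orders are Wiberg bond orders in the IAO basis, at B3LYP-D3(BJ)/def2-SVP.

I take exo meta first. Its saddle point shows 2.45 Å for C5-C9 and 2.09 Å for C4-C3 at the transition state of the exo meta path. As for progress, C5-C9 has made 27% of its change in bond order, and C4-C3 has made 43% of its change in bond order. Now I need energies. Unless something else is named, an energy here is an electronic energy at ωB97M-V/def2-TZVP on geometries from B3LYP-D3(BJ)/def2-SVP in the gas phase, and a barrier is counted from the separated molecules. This path has a barrier of 15.8 kcal/mol in electronic energy above the separated molecules at ωB97M-V/def2-TZVP//B3LYP-D3(BJ)/def2-SVP in the gas phase on the exo meta path.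

Exo ortho is next. C5 now meets C3, and C4 meets C9. The optimised structure has 2.04 Å for C5-C3 and 2.57 Å for C4-C9 at the transition state of the exo ortho path. In bond order, C5-C3 has made 47% of its change in bond order, and C4-C9 has made 22% of its change in bond order. The energy comes out as a barrier of 14.9 kcal/mol in electronic energy above the separated molecules at ωB97M-V/def2-TZVP//B3LYP-D3(BJ)/def2-SVP in the gas phase on the exo ortho path.

Endo ortho keeps that pairing and carries the other label. Its saddle point has 2.02 Å for C5-C3 and 2.63 Å for C4-C9 at the transition state of the endo ortho path. In bond order, C5-C3 has made 48% of its change in bond order, and C4-C9 has made 19% of its change in bond order. The calculation puts this path at a barrier of 14.3 kcal/mol in electronic energy above the separated molecules at ωB97M-V/def2-TZVP//B3LYP-D3(BJ)/def2-SVP in the gas phase on the endo ortho path.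

Endo meta goes back to C5 with C9 and C4 with C3. Here I find 2.44 Å for C5-C9 and 2.10 Å for C4-C3 at the transition state of the endo meta path. In bond order, C5-C9 has made 26% of its change in bond order, and C4-C3 has made 43% of its change in bond order. This path shows a barrier of 15.4 kcal/mol in electronic energy above the separated molecules at ωB97M-V/def2-TZVP//B3LYP-D3(BJ)/def2-SVP in the gas phase on the endo meta path.

All four barriers are in hand, and I set them side by side. I begin with the ortho pair. The barrier in electronic energy above the separated molecules at ωB97M-V/def2-TZVP//B3LYP-D3(BJ)/def2-SVP in the gas phase of the endo ortho path and that of the exo ortho path lie 0.6 kcal/mol apart, which counts as about the same. For this pair, the endo ortho path and the exo ortho path lie too close to name a winner.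

Now the meta pair: the barrier in electronic energy above the separated molecules at ωB97M-V/def2-TZVP//B3LYP-D3(BJ)/def2-SVP in the gas phase on the exo meta path, 15.8 kcal/mol, and that on the endo meta path, 15.4 kcal/mol, are about the same. Across the two pairings, the barrier in electronic energy above the separated molecules at ωB97M-V/def2-TZVP//B3LYP-D3(BJ)/def2-SVP in the gas phase on the endo meta path, 15.4 kcal/mol, and that on the exo ortho path, 14.9 kcal/mol, are about the same. All four together span a range of 1.5 kcal/mol between the lowest and the highest value of the barrier in electronic energy above the separated molecules at ωB97M-V/def2-TZVP//B3LYP-D3(BJ)/def2-SVP in the gas phase in the series.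

Back to the new bonds. Which of the two has come further in each path? At the transition state of the exo meta path, C4-C3 is further along than C5-C9. Likewise, at the transition state of the endo meta path, C5-C9 is less advanced than C4-C3. In the ortho pairing, at the transition state of the exo ortho path, C5-C3 is further along than C4-C9. The endo partner reads the same way: at the transition state of the endo ortho path, C5-C3 is further along than C4-C9.

Where on the path does each saddle point stand? The transition state is early in all four paths.

That leaves the four products. How do their reaction energies line up? In rising order of the reaction energy in electronic energy between the separate, relaxed molecules of the two sides at ωB97M-V/def2-TZVP//B3LYP-D3(BJ)/def2-SVP in the gas phase: the exo meta path, -49.4 kcal/mol; the endo ortho path, -47.1 kcal/mol, and the exo ortho path, -46.9 kcal/mol, and the endo meta path, -46.4 kcal/mol, about the same.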